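`C[C:5](/[CH:9]=[N:2]/c1ccc(C(F)(F)F)cc1)=[N+:8]=[N-:7]`

Which bonds have to be made and broken among N2, N7, C9 and C5 in `C[C:5](/[CH:9]=[N:2]/c1ccc(C(F)(F)F)cc1)=[N+:8]=[N-:7]>>C[c:5]1[cH:9][n:2](-c2ccc(C(F)(F)F)cc2)[n:7][n:8]1`?

The step drawn here, read from left to right, is a ring closure of an alpha-diazoimine to a 1,2,3-triazole.

What is the molecule on the left? It is an open chain with a diazo unit and an imine unit on neighbouring carbons. C5 is the diazo carbon, double-bonded to N8, and N8 is double-bonded to the end nitrogen N7. N8 carries a formal positive charge and N7 a formal negative charge. C5 is joined by a single bond to C9, and C9 is double-bonded to the imine nitrogen N2.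

What is the molecule on the right? It is a triazole with no formal charges. Its ring holds five atoms, three nitrogens and two carbons, and it carries a benzene ring as a substituent.

What is new on the product side, and what is gone? N2-N7 forms and closes the ring. No bond breaks. With the ring drawn in alternating bonds, C9-C5 rises to a double bond, and N2-C9 and C5-N8 each drop to a single bond.

What sits at the reacting atoms? C5 carries a methyl group and C9 carries one hydrogen. N2 carries a phenyl ring with a trifluoromethyl group para to N2. In the product, N7 and N8 carry nothing beyond their ring bonds.

Electronic energies in the gas phase are used throughout; the geometries come from B3LYP-D3(BJ)/def2-SVP and stay the same at both levels; each reaction energy is taken between the minima at the two ends of the path. From B3LYP/def2-SVP to B3LYP-D3(BJ)/def2-SVP this step's reaction energy goes from -18.8 kcal/mol to -19.8 kcal/mol, a shift of -1.0 kcal/mol. In this class, with 38 steps counted, the median shift is -0.9 kcal/mol and eight of ten fall between -1.2 kcal/mol and -0.9 kcal/mol; this step is among those counted and lies inside that span. For a further step in this class, its reaction energy at B3LYP/def2-SVP less 0.9 kcal/mol stands for the one at B3LYP-D3(BJ)/def2-SVP, with a margin of 0.3 kcal/mol, as far as that span reaches from the median; what the margin covers is the shift's spread among the counted steps, not the error of either level. For this step the rule yields -18.8 kcal/mol less 0.9 kcal/mol, that is -19.7 kcal/mol, against -19.8 kcal/mol at B3LYP-D3(BJ)/def2-SVP; 0.1 kcal/mol apart, inside the margin.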